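`COC(=O)CC[C@@:3]1([O:9]C)[N:4]=[N:7]1`

The bonds to be made and broken all lie among C3, N4, N7 and O9 of this reaction: `COC(=O)CC[C@@:3]1([O:9]C)[N:4]=[N:7]1>>COC(=O)CC[C:3][O:9]C.[N:4]#[N:7]`. As drawn, from left to right, this step is a loss of dinitrogen from a diazirine to a carbene.

Two bonds have to break, C3-N4 and C3-N7, and both belong to the ring of the reactant, `COC(=O)CC[C:3]1([O:9]C)[N:4]=[N:7]1`. That ring has three atoms: C3, N4 and N7. N4 and N7 are joined to each other by a double bond, and each of them has C3 as its one other partner, with no hydrogen on either nitrogen. C3 has four single bonds: the two to nitrogen, the one to O9 and one to a methylene carbon of the side chain. O9 carries a methyl group, so C3 bears a methoxy group. The side chain runs through two methylene groups to a methyl ester, whose carbonyl carbon and two oxygens stand apart from the labelled atoms and are drawn the same on both sides. No atom in the drawing carries a formal charge, and C3 holds no hydrogen in the reactant.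

With C3-N4 and C3-N7 gone, the ring is open and N4 and N7 leave as a separate molecule, `[N:4]#[N:7]`, in which N4-N7 is a triple bond. The other product, `C[O:9][C:3]CCC(=O)OC`, has C3 bearing just two groups, the methoxy group through O9 and the ester side chain, and C3-O9 is drawn as a single bond on both sides.

Both barriers are electronic energies in the gas phase, counted from the reactant at its lowest located minimum, on geometries from B3LYP-D3(BJ)/def2-SVP. At B3LYP-D3(BJ)/def2-SVP this step's barrier is 26.7 kcal/mol, at B3LYP-D3(BJ)/def2-TZVP 23.0 kcal/mol: a move by -3.7 kcal/mol. Its class, 53 steps computed alike, has a median of -4.3 kcal/mol for that change, with eight of ten from -5.3 kcal/mol to -3.4 kcal/mol: this step lies inside that span. A next step of this class computed alike: its barrier at B3LYP-D3(BJ)/def2-SVP plus the class's median, give or take 1.0 kcal/mol, is what to expect at B3LYP-D3(BJ)/def2-TZVP: it held in eight of ten or more of these steps. For this step too the sum came within the allowance: 22.4 kcal/mol, 0.6 kcal/mol from its barrier at B3LYP-D3(BJ)/def2-TZVP; taken as it is, the barrier at B3LYP-D3(BJ)/def2-SVP misses that at B3LYP-D3(BJ)/def2-TZVP by 3.7 kcal/mol; this step is itself among the 53 steps counted.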